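`C[C:2]1=[C:1](F)[CH2:7][C:9](=[O:6])[CH2:3]1`

Start with what sits where. The ring has five atoms: the ketone carbon C9, carrying O6, is flanked by the methylenes C3 and C7, and across from it lie the alkene carbons C1 and C2. C7 is bonded to C1, which bears the fluorine, and C3 is bonded to C2, which bears the methyl group. Neither substituent sits on C9 or on a methylene.

The step as drawn is `C[C:2]1=[C:1](F)[CH2:7][C:9](=[O:6])[CH2:3]1>>C[C:2]([C:1](F)=[CH2:7])=[CH2:3].[C-:9]#[O+:6]`. As drawn, from left to right, this step is a cheletropic loss of carbon monoxide from a cyclic ketone to a diene. C7-C9 and C3-C9 break. C7-C1 and C2-C3 rise to double bonds, C1-C2 drops to a single bond, and C9-O6 rises to a triple bond.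

The forecaster reasoned that the pi system would pay back only part of the price of breaking two carbon-carbon sigma bonds in one transition state. It thought the fluorine and the methyl group would change the barrier only slightly because they sit off the breaking bonds. The forecaster also reasoned that trading two sigma bonds for one new pi bond and a stronger carbon-oxygen bond would leave the products moderately above the ring in electronic energy.

For the energies, energies are given in electronic energy at ωB97M-V/def2-TZVP//B3LYP-D3(BJ)/def2-SVP in the gas phase, unless something else is named, and a barrier is counted from the reactant at its lowest located minimum. At the saddle point of this step, the calculation finds a 56.9 kcal/mol barrier in electronic energy above the reactant at its lowest located minimum at ωB97M-V/def2-TZVP//B3LYP-D3(BJ)/def2-SVP in the gas phase. The blind forecast of 52.0 kcal/mol for the barrier in electronic energy above the reactant at its lowest located minimum at ωB97M-V/def2-TZVP//B3LYP-D3(BJ)/def2-SVP in the gas phase was 4.9 kcal/mol too low.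

A chemist planning around this number will want to know what the other ways of quoting it look like. The first correction to the bare figure leaves a 54.3 kcal/mol barrier in electronic energy with zero-point energy above the reactant at its lowest located minimum at ωB97M-V/def2-TZVP//B3LYP-D3(BJ)/def2-SVP in the gas phase. Next comes a 54.7 kcal/mol barrier in enthalpy above the reactant at its lowest located minimum at ωB97M-V/def2-TZVP//B3LYP-D3(BJ)/def2-SVP in the gas phase. One step on, the figure is a 53.5 kcal/mol barrier in free energy (harmonic, 1 atm) above the reactant at its lowest located minimum at ωB97M-V/def2-TZVP//B3LYP-D3(BJ)/def2-SVP in the gas phase.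

The low-mode treatment after Grimme places the entropy of each vibration between that of a harmonic oscillator and that of a free rotor, closer to the rotor the softer the vibration, and it leaves zero-point energy and enthalpy harmonic. With that treatment the figure is a 53.7 kcal/mol barrier in free energy (low modes after Grimme, 1 atm) above the reactant at its lowest located minimum at ωB97M-V/def2-TZVP//B3LYP-D3(BJ)/def2-SVP in the gas phase. Changing the standard state brings a 53.5 kcal/mol barrier in free energy (harmonic, 1 M) above the reactant at its lowest located minimum at ωB97M-V/def2-TZVP//B3LYP-D3(BJ)/def2-SVP in the gas phase and a 53.7 kcal/mol barrier in free energy (low modes after Grimme, 1 M) above the reactant at its lowest located minimum at ωB97M-V/def2-TZVP//B3LYP-D3(BJ)/def2-SVP in the gas phase.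

The step leads to the diene `C=C(C)C(=C)F` and carbon monoxide, `[C-]#[O+]`. Here the calculation has a reaction energy of 23.7 kcal/mol in electronic energy between the minima at the two ends of the path at ωB97M-V/def2-TZVP//B3LYP-D3(BJ)/def2-SVP in the gas phase. A second figure is a reaction energy of 28.1 kcal/mol in electronic energy between the minima at the two ends of the path at B3LYP-D3(BJ)/def2-SVP in the gas phase. The third is a reaction energy of 23.1 kcal/mol in electronic energy between the separate, relaxed molecules of the two sides at ωB97M-V/def2-TZVP//B3LYP-D3(BJ)/def2-SVP in the gas phase. The blind forecast of 15.0 kcal/mol for the reaction energy in electronic energy between the separate, relaxed molecules of the two sides at ωB97M-V/def2-TZVP//B3LYP-D3(BJ)/def2-SVP in the gas phase was 8.1 kcal/mol too low.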